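What do these two molecules become, atom by atom?

Start with the alkene carbons in `[N-:2]=[N+:9]=[O:6].CC/[CH:5]=[CH:1]/C>>CC[C@@H:5]1[N:2]=[N:9][O:6][C@H:1]1C`: C1 carries a methyl group and one hydrogen, C5 an ethyl group and one hydrogen, and the two groups stand trans across the double bond. The step drawn here, read from left to right, is a 1,3-dipolar cycloaddition of nitrous oxide to an alkene. The other partner is a chain of three atoms: N2 at one end with a formal negative charge, N9 in the middle with a formal positive charge, and O6 at the far end. The product side holds one molecule, a ring of five atoms in the order C5, N2, N9, O6, C1. The new bonds are O6-C1, joining the oxygen to the carbon with the methyl group, and N2-C5, joining the end nitrogen to the carbon with the ethyl group. C1-C5 drops to a single bond. O6-N9 drops to a single bond. The product carries no formal charges, and C1 and C5 are drawn there as stereocentres.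

The comparison is of electronic energies in the gas phase; reaction energies are differences between the separate, relaxed molecules of the two sides; both levels are run on one set of geometries, from B3LYP-D3(BJ)/def2-SVP. At B3LYP-D3(BJ)/def2-SVP this step's reaction energy is -9.9 kcal/mol; at B3LYP-D3(BJ)/def2-TZVP it is -6.1 kcal/mol; that is a shift of +3.8 kcal/mol. For this class (284 counted steps), the shift has its median at +4.0 kcal/mol; +3.4 kcal/mol to +4.7 kcal/mol holds eight of ten; among those counted, this step lies inside that span. As to a further step of the class, its reaction energy at B3LYP-D3(BJ)/def2-SVP plus 4.0 kcal/mol stands for the one at B3LYP-D3(BJ)/def2-TZVP, allowing 0.7 kcal/mol (how far that span reaches from its median); that margin is on the change of level alone. This step by the rule: -9.9 kcal/mol plus 4.0 kcal/mol comes to -5.9 kcal/mol; the calculation at B3LYP-D3(BJ)/def2-TZVP has -6.1 kcal/mol; the difference, 0.2 kcal/mol, is inside the margin; the rule aside, 3.8 kcal/mol separates the value at B3LYP-D3(BJ)/def2-SVP from the value at B3LYP-D3(BJ)/def2-TZVP.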